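The bond that has to break in `C[C:2]1=[CH:3][C@@H:9](c2cccnc2)[O:8]1>>C[C:2](/[CH:3]=[CH:9]/c1cccnc1)=[O:8]` is O8-C9, and the bonds to be made are second bonds between atoms already joined. As drawn, from left to right, this step is a four-electron ring opening of a 2H-oxete. The left-hand molecule is a four-membered ring of one oxygen and three carbons, with one carbon-carbon double bond inside it. On the right stands an open-chain unsaturated ketone, with a pyridine ring at one end of its carbon-carbon double bond. Each side holds one molecule, and the two are isomers. O8-C2 rises to a double bond, and C2 is the carbonyl carbon of the ketone. C2-C3 drops to a single bond. C3-C9 rises to a double bond, drawn trans, with the pyridine ring on C9 across it from C2. The methyl group sits on C2. C9 bears the pyridine ring, bound through a ring carbon that is separated from the ring nitrogen by one further carbon. C9 is a stereocentre on the left, drawn with one configuration, and the right-hand molecule has no stereocentre. Throughout this class one molecule becomes another; each reaction energy is the difference between the reactant and the product, each at its lowest located minimum: what the product side has, less what the reactant side has; the geometries, the harmonic frequencies and the energies all come from one level, B3LYP-D3(BJ)/def2-SVP in the gas phase. This step has an electronic reaction energy of -31.4 kcal/mol; with zero-point energy it stands at -31.7 kcal/mol: a correction of -0.3 kcal/mol. The correction is a change in zero-point energy, the energy that every vibration keeps even at absolute zero: no molecule is gained or lost here, so the correction reflects stiffer or softer vibrations, not more or fewer of them. For the 14,077 computed steps of whatever class in which one molecule becomes another, the largest with 26 non-hydrogen atoms, 0.0 kcal/mol is the median correction, and from -0.9 kcal/mol to +1.8 kcal/mol lie four in five; so a step of no known class is estimated by its electronic reaction energy unchanged, with 1.8 kcal/mol as the margin. Counting this class alone, 319 steps give a median correction of -0.5 kcal/mol, four in five between -0.9 kcal/mol and -0.2 kcal/mol; this step lies inside that range. The class's rule gives a further step's reaction energy with zero-point energy as its electronic reaction energy less 0.5 kcal/mol, give or take 0.4 kcal/mol, that range's farthest reach from its median; both margins are on the correction between the two kinds of energy, neither on the level's own error. Here the rule by the count of molecules leaves -31.4 kcal/mol as it stands, and the calculation gives -31.7 kcal/mol: a gap of 0.3 kcal/mol, inside that rule's margin of 1.8 kcal/mol. The class's rule, worked likewise: -31.4 kcal/mol less 0.5 kcal/mol gives -31.9 kcal/mol, 0.2 kcal/mol from the computed -31.7 kcal/mol, inside the class's margin of 0.4 kcal/mol; the nearer estimate is the class's.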